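The bonds to be made and to be broken carry the atom labels of the reaction as drawn, `COc1ccc(-c2cc[c:9](-[c:7]3[n:6][o:1][c:2](=O)[o:4]3)cn2)cc1>>COc1ccc(-c2cc[c:9]([N:6]=[C:7]=[O:4])cn2)cc1.O=[C:2]=[O:1]`. The step drawn here, read from left to right, is a loss of carbon dioxide from a dioxazolone to an isocyanate (the Lossen type). On the product side C9-N6 is the new bond, and C9-C7, N6-O1 and C2-O4 are gone: one bond forms and three break. The reactant `COc1ccc(-c2cc[c:9](-[c:7]3[n:6][o:1][c:2](=O)[o:4]3)cn2)cc1` is a pyridine with two substituents: a para-methoxyphenyl group on the ring carbon next to the ring nitrogen, and a five-membered dioxazolone ring on the carbon across the pyridine from it. C9 is the pyridine carbon that bears the dioxazolone, and it stands between two hydrogen-bearing ring carbons, one of which is bonded to the ring nitrogen. C7 is the dioxazolone carbon bonded to C9, and its two ring neighbours are N6 and O4. N6 is bonded to O1, and C2 is the carbonyl carbon between O1 and O4, with an exocyclic oxygen. In the reactant, N6 and C9 are linked through C7 alone. The organic product `COc1ccc(-c2cc[c:9]([N:6]=[C:7]=[O:4])cn2)cc1` is a pyridyl isocyanate: N6 stands on C9, and a chain runs from N6 through C7 to O4, now a terminal oxygen. C7-O4 rises to a double bond. The second product, `O=[C:2]=[O:1]`, is carbon dioxide, in which C2 is bonded to O1 and to the former carbonyl oxygen. O1-C2 rises to a double bond. The two levels differ in how the energy is computed, not in the structures: the geometries are those of B3LYP-D3(BJ)/def2-SVP; all energies are electronic energies in the gas phase; by reaction energy is meant the difference between the separate, relaxed molecules of the two sides. For this step the calculation gives a reaction energy of -40.7 kcal/mol at B3LYP-D3(BJ)/def2-SVP and of -44.3 kcal/mol at B3LYP-D3(BJ)/def2-TZVP: a shift of -3.6 kcal/mol. Over 256 counted steps of this class, the same change of level shifts the reaction energy by -3.9 kcal/mol in the median, by -4.5 kcal/mol to -3.5 kcal/mol in eight of ten; among those counted, this step lies inside that span. Given a further step of the class, take 3.9 kcal/mol off the value at B3LYP-D3(BJ)/def2-SVP, and the result estimates that step's reaction energy at B3LYP-D3(BJ)/def2-TZVP, with a margin of 0.6 kcal/mol, that span's farthest reach from its median; that margin is on the change of level alone. On this step: -40.7 kcal/mol less 3.9 kcal/mol gives -44.6 kcal/mol, against -44.3 kcal/mol at B3LYP-D3(BJ)/def2-TZVP; the two values lie 0.3 kcal/mol apart, inside the margin.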